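Bonds to make and break, reading off `CN(C)C(=O)C[S:3][O:9][CH2:1][C:2]#[CH:4]>>CN(C)C(=O)C[S@@:3]([CH:4]=[C:2]=[CH2:1])=[O:9]`: C4-S3 has to form and C1-O9 has to break. The step drawn here, read from left to right, is a [2,3]-sigmatropic rearrangement of a propargylic sulfenate to an allenyl sulfoxide. One molecule goes in and one comes out, neutral on both sides, with no second reagent drawn.

Reactant first. S3 carries two single bonds, one to O9 and one to a methylene carbon, and that methylene leads on to the carbonyl carbon of the dimethylamide group. O9 stands between S3 and C1, with a single bond to each. C1 is a methylene carbon with two hydrogens, joined by a single bond to C2. C2 bears no hydrogen and is triply bonded to C4, the terminal alkyne carbon with its one hydrogen. The reacting atoms are therefore S3, O9, C1, C2 and C4, and at the saddle point they form a ring of five atoms. The dimethylamide group and its methylene keep all their bonds as drawn. No hydrogen moves: C1 has two and C4 has one on both sides.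

In the product, C4-S3 is the new bond and O9 has lost C1, standing on S3 alone: O9-S3 rises to a double bond. C2-C1 rises to a double bond and C4-C2 drops from a triple to a double bond, making C2 the middle carbon of an allene with C1 as its terminal methylene and C4 bearing S3 and one hydrogen. S3 now bears O9, C4 and the side-chain methylene, and it is drawn as a stereocentre.

Gas phase, electronic energies, barriers from the reactant at its lowest located minimum; the geometries come from B3LYP-D3(BJ)/def2-SVP. The barrier of this step: 24.8 kcal/mol at B3LYP/def2-SVP; 21.1 kcal/mol at B3LYP-D3(BJ)/def2-SVP; the move, -3.7 kcal/mol. The class's own record, 66 steps computed alike: a median move of -2.3 kcal/mol, eight of ten from -4.0 kcal/mol to -1.1 kcal/mol: this step lies inside that span. What to allow for on a next step of this class computed alike: 1.7 kcal/mol around the barrier at B3LYP/def2-SVP with the class's median added, as in eight of ten or more of these steps. For this step too the sum came within the allowance: 22.5 kcal/mol, 1.4 kcal/mol from its barrier at B3LYP-D3(BJ)/def2-SVP; with nothing added the two barriers lie 3.7 kcal/mol apart; this step is one of the 66 steps counted.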